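`CO[C:4]([CH:2]=[CH2:8])=[CH2:3].O=C[C:6](Cl)=[CH2:7]`

Six carbons make up the ring in which the bonds change at the saddle point: C8, C2, C4 and C3 from the diene `C=CC(=C)OC`, and C6 and C7 from the chloro aldehyde `C=C(Cl)C=O`. With labels the step reads `CO[C:4]([CH:2]=[CH2:8])=[CH2:3].O=C[C:6](Cl)=[CH2:7]>>CO[C:4]1=[CH:2][CH2:8][CH2:7][C@:6](Cl)(C=O)[CH2:3]1`. The diene carries its methoxy group on C4. The other partner carries both the chlorine and the aldehyde group on C6, and C7 is a plain methylene end.

Reading the drawn structures, C8-C7 forms and C3-C6 forms. C2-C4 rises to a double bond. C8-C2 drops to a single bond, C4-C3 drops to a single bond, and C7-C6 drops to a single bond. The product `CO[C:4]1=[CH:2][CH2:8][CH2:7][C@:6](Cl)(C=O)[CH2:3]1` is a cyclohexene with the methoxy group on its double bond and with C6 as a carbon bearing four different groups. The transition state has the diene s-cis and is the exo one.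

What a bench chemist wants from such a result is the height of the climb. How far does that figure depend on the level chosen for the energy? A word on conventions comes before any energy: the level is B3LYP-D3(BJ)/def2-SVP in the gas phase and the energies are given in electronic energy, unless something else is named; a barrier is counted from the separated molecules. The saddle point and the minima on both sides were optimised at B3LYP-D3(BJ)/def2-SVP; the two other levels are single points on those structures.

The shifts come before the barriers themselves. For the other double-zeta level, going from B3LYP-D3(BJ)/def2-SVP to B3LYP-D3(BJ)/6-31G(d)//B3LYP-D3(BJ)/def2-SVP, in electronic energy in the gas phase, moves the barrier, counted from the separated molecules, by 0.3 kcal/mol, which counts as about the same. For the triple-zeta level, going from B3LYP-D3(BJ)/def2-SVP to B3LYP-D3(BJ)/def2-TZVP//B3LYP-D3(BJ)/def2-SVP, in electronic energy in the gas phase, raises the barrier, counted from the separated molecules, by 3.7 kcal/mol.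

How high is the climb at each level, then? In the calculation, with the saddle point and the minima on both sides kept as optimised at B3LYP-D3(BJ)/def2-SVP, the barrier in electronic energy above the separated molecules in the gas phase comes to 9.5 kcal/mol at B3LYP-D3(BJ)/def2-SVP, 9.2 kcal/mol at B3LYP-D3(BJ)/6-31G(d) and 13.2 kcal/mol at B3LYP-D3(BJ)/def2-TZVP.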